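Take the drawing and ask which groups sit on the reacting atoms: `C[C:1](=[O:7])[N:6](C)[Si:5](C)(C)c1ccncc1>>C/[C:1]([O:7][Si:5](C)(C)c1ccncc1)=[N:6]\C`. The step drawn here, read from left to right, is a 1,3-shift of a silyl group from nitrogen to oxygen.

What do you have on the left? An amide: C1 carries a methyl group, is double-bonded to O7 and single-bonded to N6. What else does N6 carry? A methyl group and the silicon, Si5, which gives this nitrogen three partners and no hydrogen. And Si5 itself? It bears two methyl groups and a pyridine ring, joined through the ring carbon opposite the ring nitrogen. O7 on this side has C1 as its sole partner.

Now the right side. What is this molecule? A silyl imidate, an isomer of the amide on the left. Which bond is new? Si5-O7 forms. Which one is gone? Si5-N6 breaks, and Si5 passes from N6 to O7. What does the drawing demand around C1? N6-C1 rises to a double bond, and C1-O7 drops to a single bond. N6 has two partners on this side, C1 and its methyl group, and O7 has two, C1 and Si5.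

The comparison is of electronic energies in the gas phase; reaction energies are differences between the reactant and the product, each at its lowest located minimum; one set of geometries, optimised at B3LYP-D3(BJ)/def2-SVP, serves both levels. The reaction energy of this step is 1.7 kcal/mol at M06-2X/def2-TZVP, 2.4 kcal/mol at ωB97M-V/def2-TZVP; the shift is +0.7 kcal/mol. In this class, with 201 steps counted, the shift has a median of +1.0 kcal/mol, eight of ten from +0.6 kcal/mol to +1.4 kcal/mol; among those counted, this step lies inside that span. For a further step in this class, add 1.0 kcal/mol to its reaction energy at M06-2X/def2-TZVP to estimate the one at ωB97M-V/def2-TZVP; 0.4 kcal/mol is the margin, as far as that span reaches from the median; that margin is on the change of level alone. On this step: 1.7 kcal/mol plus 1.0 kcal/mol gives 2.7 kcal/mol; the calculation at ωB97M-V/def2-TZVP has 2.4 kcal/mol, a gap of 0.3 kcal/mol, inside the margin; if the 1.0 kcal/mol is left out, the gap comes to 0.7 kcal/mol.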